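What path does the reaction `C/[C:7](=[CH:2]/[NH2:5])[CH:6]([NH2:10])[CH2:4]C>>[H]/[N:5]=[CH:2]/[C:7](C)=[CH:6]\[NH2:10].C[CH3:4]` take, how high is its barrier, and how do its bonds change along the way?

Begin with the groups on the reacting atoms. N5 is an amino nitrogen on C2, and H5 is one of its two hydrogens. C2 is joined by a double bond to C7, and C7 also carries a methyl group. The other neighbour of C7 is C6, which bears the amino group of N10 and an ethyl group attached through its methylene carbon C4. The reactant as drawn holds no ring. N5 with its hydrogen and C4 stand at the two ends of the chain N5, C2, C7, C6, C4. The products as drawn are `C[CH3:4]`, which holds C4 with the former H5 now on it, and `[H]/[N:5]=[CH:2]/[C:7](C)=[CH:6]\[NH2:10]`, with double bonds between N5 and C2 and between C7 and C6.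

Reading the two sides against each other, C4-H5 forms, and N5-H5 and C6-C4 break. N5-C2 rises to a double bond, C7-C2 drops to a single bond and C6-C7 rises to a double bond. The ring of the transition state holds six of the seven named atoms: H5, N5, C2, C7, C6 and C4. N10 stands outside it.

From the structures one would expect an elimination of ethane, with H5 passing round a closed loop from N5 to C4. The forecaster reasoned that the ethyl fragment had no way to accommodate charge. The hydrogen would then have to reach C4 just as C6-C4 gave way, and neither event should run far ahead of the other. One would therefore expect a single concerted stage, with the two changes running together. The transition state should lie near the middle of the path. The forecaster, mistaking the allylic C6-C4 bond for an unactivated carbon-carbon bond, argued that its breaking in such a loop would set the height of the barrier, and that the push from the two nitrogens should temper it.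

Turn now to the calculation. Unless something else is named, an energy here is an electronic energy at B3LYP-D3(BJ)/def2-SVP in the gas phase, and a barrier is counted from the minimum at the reactant end of the path. The bond orders are of Wiberg's kind, in the IAO basis.

The three bonds to read along the path are C4-H5, N5-H5 and C6-C4. Where do the atoms stand at the start of the stretch? 1% into the stretch of the path in which the bonds change, the electronic energy at B3LYP-D3(BJ)/def2-SVP in the gas phase stands at 19.6 kcal/mol above the minimum at the reactant end of the path; C4-H5 is 2.08 Å long (bond order 0.02), N5-H5 is 1.01 Å long (0.88), C6-C4 is 1.83 Å long (0.87).

Next comes the saddle point of the path. Where does it lie? The transition state lies at 61% of the stretch of the path in which the bonds change. The blind forecast that the transition state would be central holds: judged by how far the bond changes have come, the transition state is central. For the shape of the path, the forecast that the path would run in one stage holds: the path has a single stage.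

How high is the saddle point? The climb to the transition state comes out as a 53.4 kcal/mol barrier in electronic energy above the minimum at the reactant end of the path at B3LYP-D3(BJ)/def2-SVP in the gas phase. Beside it stands a 62.8 kcal/mol barrier in electronic energy above the minimum at the reactant end of the path at ωB97M-V/def2-TZVP//B3LYP-D3(BJ)/def2-SVP in the gas phase. The blind forecast of 52.0 kcal/mol for the barrier in electronic energy above the minimum at the reactant end of the path at B3LYP-D3(BJ)/def2-SVP in the gas phase came out 1.4 kcal/mol too low, which counts as a hit.

How do the three bonds compare at the transition state? At the transition state, C4-H5 is less advanced than C6-C4, and at the transition state, N5-H5 is less advanced than C6-C4. N5-H5 and C4-H5 are about equally far along at the transition state. Where along the stretch does each of the three changes reach its own centre? C6-C4 is half changed at 51% of the stretch of the path in which the bonds change. C4-H5 is half changed at 66% of that stretch, and N5-H5 is half changed at 65% of that stretch. As for the sequence, the blind forecast that the two bonds would change together along the path has the numbers leaning against it: they put C6-C4 ahead of C4-H5, though not by enough on every measure for a firm call.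

Beyond the saddle point the same three bonds are the ones to read again. 98% into the stretch of the path in which the bonds change, the electronic energy at B3LYP-D3(BJ)/def2-SVP in the gas phase stands at 20.6 kcal/mol above the minimum at the reactant end of the path; C4-H5 is 1.09 Å long (bond order 0.89), N5-H5 is 1.86 Å long (0.06), C6-C4 is 2.74 Å long (0.02). At 98% of that stretch the path is not yet at its end: the energy there lies 22.9 kcal/mol above the minimum at the product end of the path. The step has a reaction energy in electronic energy between the minima at the two ends of the path at B3LYP-D3(BJ)/def2-SVP in the gas phase that comes to -2.3 kcal/mol. B3LYP-D3(BJ)/def2-SVP puts this step's reaction energy too low: on the same geometries ωB97M-V/def2-TZVP gives +3.2 kcal/mol. In electronic energy the step is therefore uphill, not downhill.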